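The bonds change in a ring of six atoms at the saddle point, and the reaction as drawn gives their labels: `Br[C:7]([CH:8]=[CH2:3])=[CH2:5].COC(OC)/[CH:9]=[N:4]/C>>COC(OC)[C@@H:9]1[CH2:5][C:7](Br)=[CH:8][CH2:3][N:4]1C`. Going round that ring, the atoms are C5, C7, C8, C3, N4 and C9.

Where does each atom come from? Four of them belong to the diene `[CH2:3]=[CH:8][C:7](=[CH2:5])Br`: C5 and C3 are its two methylene ends, C7 carries the bromine and C8 carries a hydrogen. The other two belong to the heterodienophile `C/[N:4]=[CH:9]/C(OC)OC`, in which C9 carries the dimethoxymethyl group and N4 the methyl group.

Which bonds must change? Two bonds form, C5-C9 and C3-N4. C5-C7, C8-C3 and C9-N4 each drop to a single bond, and C7-C8 rises to a double bond. As drawn, from left to right, this step is a hetero-Diels-Alder reaction of a diene with a heterodienophile. The drawn product `COC(OC)[C@@H:9]1[CH2:5][C:7](Br)=[CH:8][CH2:3][N:4]1C` is a six-membered ring with one nitrogen, and the bromine stays on C7.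

Where was the structure found? The exo saddle point and the minima on both sides were optimised at B3LYP-D3(BJ)/def2-SVP, and every other level here is a single point on those geometries. Three questions are open: how high the barrier is at that level, what the other levels give, and how far each of them lies from the first value.

Take the height first. Unless something else is named, barriers are counted from the separated molecules and given in electronic energy, in the gas phase, at B3LYP-D3(BJ)/def2-SVP. The step has to pass a barrier of 12.6 kcal/mol in electronic energy above the separated molecules at B3LYP-D3(BJ)/def2-SVP in the gas phase.

What do the other levels give for this same saddle point? The other basis set comes first, with a barrier of 12.5 kcal/mol in electronic energy above the separated molecules at B3LYP-D3(BJ)/6-31G(d)//B3LYP-D3(BJ)/def2-SVP in the gas phase. The next level, with another functional and another basis set, yields a barrier of 20.7 kcal/mol in electronic energy above the separated molecules at ωB97M-V/def2-TZVP//B3LYP-D3(BJ)/def2-SVP in the gas phase. The last level yields a barrier of 21.8 kcal/mol in electronic energy above the separated molecules at ωB97X-D/def2-TZVP//B3LYP-D3(BJ)/def2-SVP in the gas phase.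

And what separates the two sides of the reaction, leaving the saddle point aside? The geometry's own level has a reaction energy that comes to -36.8 kcal/mol in electronic energy between the separate, relaxed molecules of the two sides at B3LYP-D3(BJ)/def2-SVP in the gas phase. The other basis set yields a reaction energy that comes to -35.7 kcal/mol in electronic energy between the separate, relaxed molecules of the two sides at B3LYP-D3(BJ)/6-31G(d)//B3LYP-D3(BJ)/def2-SVP in the gas phase. The remaining two levels yield a reaction energy that comes to -35.6 kcal/mol in electronic energy between the separate, relaxed molecules of the two sides at ωB97M-V/def2-TZVP//B3LYP-D3(BJ)/def2-SVP in the gas phase and a reaction energy that comes to -35.3 kcal/mol in electronic energy between the separate, relaxed molecules of the two sides at ωB97X-D/def2-TZVP//B3LYP-D3(BJ)/def2-SVP in the gas phase.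

How far does each barrier lie from the value at the geometry's own level? Taking the levels in the same order, the other basis set comes first: from B3LYP-D3(BJ)/def2-SVP to B3LYP-D3(BJ)/6-31G(d)//B3LYP-D3(BJ)/def2-SVP the barrier, counted from the separated molecules, moves by 0.1 kcal/mol: the two values count as about the same; both barriers are in electronic energy in the gas phase. For the next level, from B3LYP-D3(BJ)/def2-SVP to ωB97M-V/def2-TZVP//B3LYP-D3(BJ)/def2-SVP the barrier, counted from the separated molecules, rises by 8.1 kcal/mol; both barriers are in electronic energy in the gas phase. For the last one, from B3LYP-D3(BJ)/def2-SVP to ωB97X-D/def2-TZVP//B3LYP-D3(BJ)/def2-SVP the barrier, counted from the separated molecules, rises by 9.2 kcal/mol; both barriers are in electronic energy in the gas phase.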